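`C[c:7]1[cH:9][n:5]o[c:4]1N`

Take the amino group on C4 and the methyl group on C7, and read them off this drawing: `C[c:7]1[cH:9][n:5]o[c:4]1N>>C[C:7]1=[CH:9][N:5]2O[C:4]21N`. The bonds that change in this step: a carbon-nitrogen bond forms, an aromatic carbon-carbon bond becomes a double bond, an aromatic carbon-carbon bond becomes a single bond, an aromatic carbon-nitrogen bond becomes a single bond, an aromatic carbon-oxygen bond becomes a single bond and an aromatic nitrogen-oxygen bond becomes a single bond; the members of its class, steps that start from one molecule, drawn from two public data sets and recomputed here, share this pattern. The class takes in which changing bonds share an atom and leaves out all else in a structure; in size the members go up to 10 non-hydrogen atoms. What else sits at the reacting atoms? C9 carries one hydrogen, N5 carries no substituent, and the ring oxygen stands between N5 and C4. You are looking at an isoxazole, a five-membered ring of three carbons, one nitrogen and one oxygen. Which bonds change between the labelled atoms? C4-N5 forms, joining two atoms that the oxygen links. C4-C7 drops to a single bond. C7-C9 rises to a double bond. C9-N5 drops to a single bond. And what do you have at the end? The product is a bicycle: a three-membered ring of carbon, nitrogen and oxygen shares one edge with a four-membered ring of three carbons and one nitrogen. That shared edge is the new bond. C4 now bears the amino group, the oxygen, N5 and C7, all by single bonds, and N5 bears the oxygen, C4 and C9. C7 and C9 are the alkene carbons of the four-membered ring. In this class one molecule passes through the saddle point; its barriers here are measured from the minimum at the reactant end of the path, at B3LYP-D3(BJ)/def2-SVP, gas phase, on that level's own geometries and harmonic frequencies. The energy that vibrations keep at absolute zero, the zero-point energy, differs between starting point and saddle point: that difference is added to the electronic barrier. With zero-point energy the barrier of this step reads 78.4 kcal/mol, in electronic energy 80.9 kcal/mol: they differ by the correction, -2.5 kcal/mol. Counted over 32 of the class's steps, the correction has a median of -3.2 kcal/mol; the middle four fifths reach from -3.6 kcal/mol to -2.5 kcal/mol; the step told here lies at the upper end of that range. An estimate for a further step of the class: its electronic barrier with 3.2 kcal/mol taken off, give or take 0.7 kcal/mol; at least four counted steps in five bear that out. 80.9 kcal/mol less 3.2 kcal/mol leaves 77.7 kcal/mol; computed: 78.4 kcal/mol; the gap, 0.7 kcal/mol, lies inside the margin.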